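Bonds to make and break in `CCOC(=O)c1cc(C)[n:9][c:7]([N:8]=[N+:5]=[N-:4])c1>>CCOC(=O)c1cc(C)[n:9]2[c:7](c1)[n:8][n:5][n:4]2`: N9-N4 forms, and the drawing shows no bond breaking. Note to self, read the atoms carefully. N9 is the nitrogen of the six-membered ring. C7, its neighbour, carries the azide chain N8, N5, N4. N5 has the formal positive charge, and N4, the chain end, has the formal negative one. The end of the chain reaches back to N9, so a ring closes. C7-N8, drawn single in the reactant, gains double-bond character. The product has a five-membered ring fused to the six-membered ring. The ester group and the methyl group stay on their ring carbons, the ester away from the new bond and the methyl beside it.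

The step drawn here, read from left to right, is an azide-tetrazole ring closure.

The saddle point and the minima on both sides were optimised at B3LYP-D3(BJ)/def2-SVP, and every other level here is a single point on those structures. Open questions for later me: how high is the barrier to this closure at each level, where does the product sit against the reactant, and how far is each barrier from the value at the geometry's own level?

What follows is electronic energy at B3LYP-D3(BJ)/def2-SVP in the gas phase, with each barrier counted from the reactant at its lowest located minimum, wherever nothing else is named. Start at the geometry's own level: closing the ring costs a barrier of 19.8 kcal/mol above the reactant at its lowest located minimum, in electronic energy at B3LYP-D3(BJ)/def2-SVP in the gas phase. The first single point assigns the same step a barrier of 18.0 kcal/mol above the reactant at its lowest located minimum, in electronic energy at B3LYP/6-31G(d)//B3LYP-D3(BJ)/def2-SVP in the gas phase. The second one has a barrier of 17.1 kcal/mol above the reactant at its lowest located minimum, in electronic energy at B3LYP-D3(BJ)/6-31G(d)//B3LYP-D3(BJ)/def2-SVP in the gas phase. Changing to another functional on the basis set of the geometry, the calculation has a barrier of 20.1 kcal/mol above the reactant at its lowest located minimum, in electronic energy at PBE0-D3(BJ)/def2-SVP//B3LYP-D3(BJ)/def2-SVP in the gas phase. The final single point comes with a barrier of 19.7 kcal/mol above the reactant at its lowest located minimum, in electronic energy at ωB97M-V/def2-TZVP//B3LYP-D3(BJ)/def2-SVP in the gas phase.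

Now the other end of the path, the closed ring against the open azide. The geometry's own level assigns a reaction energy of -1.5 kcal/mol between the reactant and the product, each at its lowest located minimum, in electronic energy at B3LYP-D3(BJ)/def2-SVP in the gas phase. The first single point has a reaction energy of -3.6 kcal/mol between the reactant and the product, each at its lowest located minimum, in electronic energy at B3LYP/6-31G(d)//B3LYP-D3(BJ)/def2-SVP in the gas phase. The second comes with a reaction energy of -4.7 kcal/mol between the reactant and the product, each at its lowest located minimum, in electronic energy at B3LYP-D3(BJ)/6-31G(d)//B3LYP-D3(BJ)/def2-SVP in the gas phase. The third assigns a reaction energy of -5.8 kcal/mol between the reactant and the product, each at its lowest located minimum, in electronic energy at PBE0-D3(BJ)/def2-SVP//B3LYP-D3(BJ)/def2-SVP in the gas phase. The final one has a reaction energy of -6.5 kcal/mol between the reactant and the product, each at its lowest located minimum, in electronic energy at ωB97M-V/def2-TZVP//B3LYP-D3(BJ)/def2-SVP in the gas phase.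

Back to the barriers, to write down each shift in the same order of levels. For the first single point, with B3LYP-D3(BJ)/def2-SVP as the reference, B3LYP/6-31G(d)//B3LYP-D3(BJ)/def2-SVP gives a barrier, counted from the reactant at its lowest located minimum, that is 1.8 kcal/mol lower, in electronic energy in the gas phase. For the second, with B3LYP-D3(BJ)/def2-SVP as the reference, B3LYP-D3(BJ)/6-31G(d)//B3LYP-D3(BJ)/def2-SVP gives a barrier, counted from the reactant at its lowest located minimum, that is 2.7 kcal/mol lower, in electronic energy in the gas phase. On to the third: with B3LYP-D3(BJ)/def2-SVP as the reference, PBE0-D3(BJ)/def2-SVP//B3LYP-D3(BJ)/def2-SVP moves the barrier, counted from the reactant at its lowest located minimum, by no more than 0.3 kcal/mol, in electronic energy in the gas phase: the two values count as about the same. And for the final one, with B3LYP-D3(BJ)/def2-SVP as the reference, ωB97M-V/def2-TZVP//B3LYP-D3(BJ)/def2-SVP moves the barrier, counted from the reactant at its lowest located minimum, by no more than 0.1 kcal/mol, in electronic energy in the gas phase: the two values count as about the same.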